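Look at `FC(F)/[CH:1]=[CH:9]/[CH2:5][O:6][CH:8]=[CH2:4]` and read what sits where. O6 joins the methylene carbon C5 to the vinyl carbon C8, whose partner is the terminal C4. On the other side C5 is bonded to C9, and C9 is doubly bonded to C1, which bears the difluoromethyl group. Which bonds must change to reach `FC(F)[C@@H:1]([CH2:4][CH:8]=[O:6])[CH:9]=[CH2:5]`? C4-C1 forms and O6-C5 breaks. C8-O6 rises to a double bond and so does C5-C9, while C4-C8 drops to a single bond and C9-C1 drops to a single bond. The reacting atoms form a ring of six atoms at the transition state, in the chair shape.

What would you say about the barrier from the structures alone? The forecaster reasoned that the difluoromethyl group on C1 pulls electron density away from the carbon that receives the new bond. It reasoned that this should work against positive character developing on the allyl part and should weaken the interaction with the vinyl ether terminus. The forecaster expected a barrier slightly above that of the unsubstituted ether. For the reaction energy, the forecaster argued that the gain of a carbonyl group should be the driving force, and it thought that the exchange of the sigma bonds would offset a part of it. The move of the difluoromethyl group to a saturated carbon was expected to cancel out.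

Now you need a convention: the level is ωB97M-V/def2-TZVP//B3LYP-D3(BJ)/def2-SVP in the gas phase and the energies are given in electronic energy, unless something else is named; a barrier is counted from the reactant at its lowest located minimum. For the energy change from one side to the other, the blind forecast of -18.0 kcal/mol for the reaction energy in electronic energy between the separate, relaxed molecules of the two sides at ωB97M-V/def2-TZVP//B3LYP-D3(BJ)/def2-SVP in the gas phase lies 0.3 kcal/mol over the calculated value and counts as a hit. How high is the climb? In the calculation the saddle point has a barrier of 33.7 kcal/mol in electronic energy above the reactant at its lowest located minimum at ωB97M-V/def2-TZVP//B3LYP-D3(BJ)/def2-SVP in the gas phase. The blind forecast of 29.0 kcal/mol for the barrier in electronic energy above the reactant at its lowest located minimum at ωB97M-V/def2-TZVP//B3LYP-D3(BJ)/def2-SVP in the gas phase lies 4.7 kcal/mol under the calculated value.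

From where else can you count? Starting at the end of the path itself, you get a barrier of 30.8 kcal/mol in electronic energy above the minimum at the reactant end of the path at ωB97M-V/def2-TZVP//B3LYP-D3(BJ)/def2-SVP in the gas phase.

What do other levels make of the same geometries? Side by side, on the geometries optimised at B3LYP-D3(BJ)/def2-SVP, the saddle point's and those of the minima on both sides, the barrier in electronic energy above the reactant at its lowest located minimum in the gas phase comes to 28.1 kcal/mol at B3LYP-D3(BJ)/def2-SVP, 30.4 kcal/mol at PBE0-D3(BJ)/def2-TZVP, 33.4 kcal/mol at ωB97X-D/6-311+G(d,p), 34.7 kcal/mol at ωB97X-D/def2-SVP and 33.7 kcal/mol at ωB97M-V/def2-TZVP. Taken against the geometry's own level, going from B3LYP-D3(BJ)/def2-SVP to PBE0-D3(BJ)/def2-TZVP//B3LYP-D3(BJ)/def2-SVP, in electronic energy in the gas phase, raises the barrier, counted from the reactant at its lowest located minimum, by 2.3 kcal/mol. Next, going from B3LYP-D3(BJ)/def2-SVP to ωB97X-D/6-311+G(d,p)//B3LYP-D3(BJ)/def2-SVP, in electronic energy in the gas phase, raises the barrier, counted from the reactant at its lowest located minimum, by 5.3 kcal/mol. Finally, going from B3LYP-D3(BJ)/def2-SVP to ωB97X-D/def2-SVP//B3LYP-D3(BJ)/def2-SVP, in electronic energy in the gas phase, raises the barrier, counted from the reactant at its lowest located minimum, by 6.6 kcal/mol.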